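Which bonds have to be made and broken in `CO[C@:2]1(C(C)(C)C)[CH:8]=[CH:3][C:9]1=O>>CO/[C:2](C(C)(C)C)=[CH:8]\[CH:3]=[C:9]=O`, and how high is the barrier of this step? As drawn, from left to right, this step is an electrocyclic ring opening of a cyclobutenone to a vinylketene. C9-C2 breaks, and the ring opens at that bond; no new bond joins two atoms that were unbonded in the reactant. C8-C2 rises to a double bond, C9-C3 rises to a double bond, and C3-C8 drops to a single bond. The reactant has a four-membered ring of C2, C8, C3 and C9. C9 is the carbonyl carbon of that ring, bonded to C2 and C3, while C3 and C8 each carry one hydrogen. C2 is a stereocentre that holds a methoxy group and a tert-butyl group besides its two ring bonds. The product is an open chain running from C2 through C8 and C3 to C9, with C9 at its end as the ketene carbon bearing the oxygen. C2 is an alkene carbon in the product, and the double bond as drawn places the methoxy group cis to C3. A barrier is counted from the reactant at its lowest located minimum; barriers are told in electronic energy, at B3LYP-D3(BJ)/def2-SVP; nothing was optimised in a solvent model: the gas-phase geometries are kept, and the energy in such a model is computed on them as they are. This step has a barrier of 31.9 kcal/mol in the gas phase and one of 32.9 kcal/mol in a conductor-like polarizable continuum model of acetonitrile: the change of medium shifts the barrier by +1.0 kcal/mol. Across the 919 steps counted in this class, the shifts centre on a median of +1.4 kcal/mol, with eight of ten inside +0.4 kcal/mol to +2.1 kcal/mol; this step, itself counted, lies within that span. Where a further step of this class comes in, its barrier in the gas phase plus 1.4 kcal/mol stands for the one in the conductor-like model of acetonitrile; the margin on that is 1.0 kcal/mol, the span's greatest distance from the median; such a margin leaves the continuum model's own error aside; the margin of this class is larger than half of its median shift (1.0 kcal/mol against 1.4 kcal/mol): in eight of ten counted steps the barrier shifts the same way, by +0.4 kcal/mol at one end and +2.1 kcal/mol at the other. Carried out on this step, the rule gives 31.9 kcal/mol plus 1.4 kcal/mol, that is 33.3 kcal/mol, while the conductor-like model of acetonitrile gives 32.9 kcal/mol; the gap, 0.4 kcal/mol, lies inside the margin; the barrier in the gas phase, left as it is, lies 1.0 kcal/mol from the value computed in the conductor-like model of acetonitrile.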